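How far does the barrier of this step differ from level to level when one set of geometries is kept?

In `C[O:9][C:6](=O)[C:4](C)=[C:2](C)C>>C[O:9][C:2](C)(C)[C:4](C)=[C:6]=O`, C2 carries two methyl groups, C4 carries one methyl group, and C6 is the ester carbon, bearing the carbonyl oxygen and O9 with its methyl group. In the product, O9 sits on C2, which still has its two methyl groups, while C6 has only C4 and the carbonyl oxygen as neighbours. The methoxy group has therefore moved from C6 to C2, across C4. C2-O9 forms and C6-O9 breaks in the same step. C4-C2 drops to a single bond, and C6-C4 rises to a double bond. At the transition state the reacting atoms C2, C4, C6 and O9 form a ring of four atoms.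

The saddle point and the minima on both sides were optimised at B3LYP-D3(BJ)/def2-SVP in the gas phase. The levels B3LYP/def2-SVP, M06-2X/def2-TZVP and ωB97M-V/def2-TZVP are single points on those geometries. Three questions are open. What does going to each of these levels do to the barrier? How high is the barrier at each level? What reaction energy belongs to each?

The level is B3LYP-D3(BJ)/def2-SVP in the gas phase and the energies are given in electronic energy, unless something else is named; a barrier is counted from the minimum at the reactant end of the path.

Start with the level that keeps the basis set of the geometry's own level. Going from B3LYP-D3(BJ)/def2-SVP to B3LYP/def2-SVP//B3LYP-D3(BJ)/def2-SVP, in electronic energy in the gas phase, moves the barrier, counted from the minimum at the reactant end of the path, by 0.1 kcal/mol, which counts as about the same. Two levels remain, and they share one basis set. Going from B3LYP-D3(BJ)/def2-SVP to M06-2X/def2-TZVP//B3LYP-D3(BJ)/def2-SVP, in electronic energy in the gas phase, raises the barrier, counted from the minimum at the reactant end of the path, by 5.7 kcal/mol. Finally, going from B3LYP-D3(BJ)/def2-SVP to ωB97M-V/def2-TZVP//B3LYP-D3(BJ)/def2-SVP, in electronic energy in the gas phase, raises the barrier, counted from the minimum at the reactant end of the path, by 2.7 kcal/mol.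

With the shifts told, the barriers themselves come next, level by level. On the geometries optimised at B3LYP-D3(BJ)/def2-SVP, the saddle point's and those of the minima on both sides, the barrier in electronic energy above the minimum at the reactant end of the path in the gas phase comes to 52.5 kcal/mol at B3LYP-D3(BJ)/def2-SVP, 52.3 kcal/mol at B3LYP/def2-SVP, 58.1 kcal/mol at M06-2X/def2-TZVP and 55.1 kcal/mol at ωB97M-V/def2-TZVP.

The remaining question concerns the two ends of the path, taken in the same order of levels. The step carries a reaction energy in electronic energy between the minima at the two ends of the path at B3LYP-D3(BJ)/def2-SVP in the gas phase that comes to 18.3 kcal/mol. Next comes a reaction energy in electronic energy between the minima at the two ends of the path at B3LYP/def2-SVP//B3LYP-D3(BJ)/def2-SVP in the gas phase that comes to 18.6 kcal/mol. The third entry is a reaction energy in electronic energy between the minima at the two ends of the path at M06-2X/def2-TZVP//B3LYP-D3(BJ)/def2-SVP in the gas phase that comes to 16.1 kcal/mol. The calculation closes the series with a reaction energy in electronic energy between the minima at the two ends of the path at ωB97M-V/def2-TZVP//B3LYP-D3(BJ)/def2-SVP in the gas phase that comes to 16.9 kcal/mol.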